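Look at the groups on the reacting atoms in `C[C:3]([CH:8]=[CH2:7])=[CH2:9].C/[N:6]=[CH:2]/c1ccncc1>>C[C:3]1=[CH:8][CH2:7][C@H:2](c2ccncc2)[N:6](C)[CH2:9]1`, the methyl member as drawn. The imine `C/[N:6]=[CH:2]/c1ccncc1` has a pyridine ring on its carbon C2 and a methyl group on its nitrogen N6. The diene `[CH2:7]=[CH:8][C:3](=[CH2:9])C` has four carbons in a row: C9, C3, C8 and C7. Its two ends, C7 and C9, carry nothing but hydrogen. The inner carbon C3 carries the methyl group and stands right next to C9, while C8 carries a hydrogen.

Which bonds change? Two bonds form, C7-C2 and C9-N6, and the reacting atoms close a ring of six atoms at the transition state. C8-C3 rises to a double bond. C7-C8, C3-C9 and C2-N6 each drop to a single bond. The product `C[C:3]1=[CH:8][CH2:7][C@H:2](c2ccncc2)[N:6](C)[CH2:9]1` keeps the pyridine ring on C2 and the methyl group on N6, and its ring double bond lies between C3 and C8.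

What differs from member to member? One position differs, the group on C3, and the imine is the same in all six. The members are methyl, fluoro, trifluoromethyl, chloro, formyl and bromo. In the fluoro, chloro and bromo members a halogen atom sits directly on C3, as in `[CH2:7]=[CH:8][C:3](=[CH2:9])F`, `[CH2:7]=[CH:8][C:3](=[CH2:9])Cl` and `[CH2:7]=[CH:8][C:3](=[CH2:9])Br`. In the methyl, trifluoromethyl and formyl members a carbon is bonded to C3, and that carbon carries hydrogens, fluorines or, in the formyl group, a double-bonded oxygen, as in `[CH2:7]=[CH:8][C:3](=[CH2:9])C(F)(F)F` and `[CH2:7]=[CH:8][C:3](=[CH2:9])C=O`. C3 itself forms no new bond. It stands between C8 and C9, and C9 is a reacting end.

From the structures alone, what should order the barriers? The forecaster reasoned that the imine would be the electron-poor partner. It reasoned that the barrier should depend on how readily the diene would give up electrons. The methyl group was expected to donate and to give the lowest barrier. The forecaster expected that the halogens would pull on the diene and also give back through their lone pairs. It judged that bromine would pull the least and that fluorine would pull the most. Bromine should then stand closest to methyl, with chlorine next and fluorine the highest of the three. The trifluoromethyl group was expected to pull and to give nothing back, which should put it above all the halogens. The forecaster expected the formyl group to draw the most density out of the diene and to give the highest barrier of the set.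

Now the barriers. Unless something else is named, barriers are counted from the separated molecules and given in electronic energy, in the gas phase, at ωB97M-V/def2-TZVP//B3LYP-D3(BJ)/def2-SVP. The blind forecast that the barriers would rise in the order the methyl member, the bromo member, the chloro member, the fluoro member, the trifluoromethyl member and the formyl member does not hold: in rising order of the barrier in electronic energy above the separated molecules at ωB97M-V/def2-TZVP//B3LYP-D3(BJ)/def2-SVP in the gas phase: the formyl member, 13.3 kcal/mol; the trifluoromethyl member, 17.3 kcal/mol; the bromo member, 21.4 kcal/mol, and the chloro member, 21.9 kcal/mol, about the same; the methyl member, 24.0 kcal/mol, and the fluoro member, 24.8 kcal/mol, about the same. The six barriers cover a range of 11.5 kcal/mol between the lowest and the highest value of the barrier in electronic energy above the separated molecules at ωB97M-V/def2-TZVP//B3LYP-D3(BJ)/def2-SVP in the gas phase in the series.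

How far have the new bonds come at the transition state? For that question, by bond order is meant the Wiberg bond order in the IAO basis, at B3LYP-D3(BJ)/def2-SVP. The transition state is early in all six members. In the methyl member, C7-C2 has covered 20% of the way to its product bond order at the transition state of the methyl member, and C9-N6 has covered 54% of the way to its product bond order. For the trifluoromethyl member, C7-C2 has covered 14% of the way to its product bond order at the transition state of the trifluoromethyl member, and C9-N6 has covered 54% of the way to its product bond order. In the formyl member, C7-C2 has covered 10% of the way to its product bond order at the transition state of the formyl member, and C9-N6 has covered 52% of the way to its product bond order. At the transition state of the fluoro member, C9-N6 is further along than C7-C2.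

The same new bonds can also be read as distances. In rising order of the length of C7-C2 at the transition state: the methyl member, 2.65 Å; the fluoro member, 2.70 Å; the bromo member, 2.74 Å, and the chloro member, 2.74 Å, about the same; the trifluoromethyl member, 2.81 Å; the formyl member, 2.94 Å. At the nitrogen end, the optimised structures have C9-N6 at 1.83 Å at the transition state of the fluoro member and C9-N6 at 1.86 Å at the transition state of the formyl member.

Does the C7-C2 distance at the transition state go along with the barrier?

Among the six members, in every pair that differs in both, the lower barrier in electronic energy above the separated molecules at ωB97M-V/def2-TZVP//B3LYP-D3(BJ)/def2-SVP in the gas phase goes with the longer C7-C2 distance at the transition state.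

Now the reaction energies. The calculation gives a reaction energy for the methyl member of -33.3 kcal/mol in electronic energy between the separate, relaxed molecules of the two sides at ωB97M-V/def2-TZVP//B3LYP-D3(BJ)/def2-SVP in the gas phase. Beside it stands a reaction energy for the fluoro member of -32.0 kcal/mol in electronic energy between the separate, relaxed molecules of the two sides at ωB97M-V/def2-TZVP//B3LYP-D3(BJ)/def2-SVP in the gas phase. Then comes a reaction energy for the trifluoromethyl member of -34.7 kcal/mol in electronic energy between the separate, relaxed molecules of the two sides at ωB97M-V/def2-TZVP//B3LYP-D3(BJ)/def2-SVP in the gas phase. Next is a reaction energy for the chloro member of -33.6 kcal/mol in electronic energy between the separate, relaxed molecules of the two sides at ωB97M-V/def2-TZVP//B3LYP-D3(BJ)/def2-SVP in the gas phase. The series also holds a reaction energy for the formyl member of -37.1 kcal/mol in electronic energy between the separate, relaxed molecules of the two sides at ωB97M-V/def2-TZVP//B3LYP-D3(BJ)/def2-SVP in the gas phase. And there is a reaction energy for the bromo member of -33.8 kcal/mol in electronic energy between the separate, relaxed molecules of the two sides at ωB97M-V/def2-TZVP//B3LYP-D3(BJ)/def2-SVP in the gas phase.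

Does the reaction energy go along with the barrier here?

Among the six members, in every pair that differs in both, the lower barrier in electronic energy above the separated molecules at ωB97M-V/def2-TZVP//B3LYP-D3(BJ)/def2-SVP in the gas phase goes with the lower reaction energy between the separate, relaxed molecules of the two sides; in three further pairs the barrier differs though the reaction energy does not.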